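You asked: when someone quotes the barrier of this step, which number is meant?

Let us begin with the drawing, `C[N:3]([SiH3:5])[C:8](c1ccco1)=[O:1]>>C/[N:3]=[C:8](\c1ccco1)[O:1][SiH3:5]`. On the left, N3 carries a methyl group and the silyl group through Si5, and its neighbour C8 carries a furan ring and O1. On the right, Si5 is bonded to O1, and N3 keeps its methyl group. As drawn, from left to right, this step is a 1,3-shift of a silyl group from nitrogen to oxygen. Si5-O1 forms and Si5-N3 breaks. N3-C8 rises to a double bond, and C8-O1 drops to a single bond.

What might the structures alone lead one to guess? The forecaster pictured silicon bridging N3 and O1 in a four-membered arrangement. The forecaster reasoned that silicon could expand its coordination readily. It thought that O1 would be a good donor toward silicon. The forecaster expected the four-membered arrangement to be the costly part. The forecaster judged that the silicon-oxygen bond would be the stronger of the two. It expected this preference to outweigh the lost delocalization of the starting group, so that the product would lie below the reactant.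

Now we need an energy scale. What follows is electronic energy at ωB97M-V/def2-TZVP on geometries from B3LYP-D3(BJ)/def2-SVP in the gas phase wherever nothing else is named, with each barrier counted from the reactant at its lowest located minimum. The calculation finds a 10.3 kcal/mol barrier in electronic energy above the reactant at its lowest located minimum at ωB97M-V/def2-TZVP//B3LYP-D3(BJ)/def2-SVP in the gas phase. The blind forecast of 27.0 kcal/mol for the barrier in electronic energy above the reactant at its lowest located minimum at ωB97M-V/def2-TZVP//B3LYP-D3(BJ)/def2-SVP in the gas phase was 16.7 kcal/mol too high.

That is the bare electronic figure, the first of several kinds of energy. Zero-point energy brings us to a 9.7 kcal/mol barrier in electronic energy with zero-point energy above the reactant at its lowest located minimum at ωB97M-V/def2-TZVP//B3LYP-D3(BJ)/def2-SVP in the gas phase. The enthalpy of activation is the difference in enthalpy between the saddle point and the reactant, with vibrational and thermal energy included in both. Enthalpy stands at a 9.4 kcal/mol barrier in enthalpy above the reactant at its lowest located minimum at ωB97M-V/def2-TZVP//B3LYP-D3(BJ)/def2-SVP in the gas phase. Free energy comes to a 10.0 kcal/mol barrier in free energy (harmonic, 1 atm) above the reactant at its lowest located minimum at ωB97M-V/def2-TZVP//B3LYP-D3(BJ)/def2-SVP in the gas phase. With the low modes after Grimme we reach a 9.8 kcal/mol barrier in free energy (low modes after Grimme, 1 atm) above the reactant at its lowest located minimum at ωB97M-V/def2-TZVP//B3LYP-D3(BJ)/def2-SVP in the gas phase. The standard state is the last choice of this kind, and it gives a 10.0 kcal/mol barrier in free energy (harmonic, 1 M) above the reactant at its lowest located minimum at ωB97M-V/def2-TZVP//B3LYP-D3(BJ)/def2-SVP in the gas phase and a 9.8 kcal/mol barrier in free energy (low modes after Grimme, 1 M) above the reactant at its lowest located minimum at ωB97M-V/def2-TZVP//B3LYP-D3(BJ)/def2-SVP in the gas phase.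

So far every count has started from the reactant at its lowest located minimum. The minimum at the reactant end of the path is a starting point of its own, and from it the calculation has a 10.2 kcal/mol barrier in electronic energy above the minimum at the reactant end of the path at ωB97M-V/def2-TZVP//B3LYP-D3(BJ)/def2-SVP in the gas phase.

Where does the step lead? The step leads to a reaction energy of 3.2 kcal/mol in electronic energy between the separate, relaxed molecules of the two sides at ωB97M-V/def2-TZVP//B3LYP-D3(BJ)/def2-SVP in the gas phase. The path ends at a reaction energy of 3.1 kcal/mol in electronic energy between the minima at the two ends of the path at ωB97M-V/def2-TZVP//B3LYP-D3(BJ)/def2-SVP in the gas phase. The geometry method gives a reaction energy of 5.0 kcal/mol in electronic energy between the minima at the two ends of the path at B3LYP-D3(BJ)/def2-SVP in the gas phase. The blind forecast of -5.0 kcal/mol for the reaction energy in electronic energy between the separate, relaxed molecules of the two sides at ωB97M-V/def2-TZVP//B3LYP-D3(BJ)/def2-SVP in the gas phase was 8.2 kcal/mol too low.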